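On seeing `c1nc(c2c(-[c:9]3[cH:8][c:1](ccc3)NC(OC(C)(C)C)=O)nn(CCN3CCC(N(C)C)CC3)c2n1)N.[CH3:2]>>c1([C:9]2[C@H:8]([CH3:2])[C:1](C=CC=2)NC(OC(C)(C)C)=O)nn(CCN2CCC(CC2)N(C)C)c2ncnc(c21)N`, the forecaster thought of a cyclohexadienyl radical as the result of adding the methyl radical to the aryl ring. The change drawn is an addition of a small carbon radical to a ring carbon of a six-membered aromatic ring.

The drawing fixes the atoms that matter. C8 carries a hydrogen and is bonded to two ring carbons: C1, which bears the carbamate nitrogen, and C9, which bears the fused bicyclic group. C8-C2 forms, while C1-C8 and C9-C8 each drop to a single bond in the product, where C8 holds both the methyl group and its hydrogen.

The forecaster reasoned that the unpaired electron would spread over C1, C9 and the carbon para to C8. It reasoned that the carbamate nitrogen would stabilise the spin at C1, and that the fused ring system would delocalise it at C9. The forecaster expected some of that stabilisation to reach the transition state. The forecaster thought the small methyl radical would approach from above the ring plane and meet only mild hindrance from the flanking groups. The forecaster assumed that polar effects would be weak. The forecaster reasoned from the barrier for methyl addition to an unsubstituted arene, and it expected stabilisation of the developing radical and dispersion attraction to the large substrate to bring the electronic barrier below that reference. The forecaster thought the transition state would be early since the step should release energy and the barrier should be low. It expected the forming bond to be long there.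

The source of the energies and coordinates is OrbMol v2 (a neural network potential). For all that comes next, the scale is gas-phase electronic energy, from the separate molecules.

For the step as a whole, the calculation returns a reaction energy that comes to -21.1 kcal/mol between the separated, relaxed molecules of both sides. The height of the step comes out as a 6.3 kcal/mol barrier. The blind guess of 7.0 kcal/mol for the barrier lies 0.7 kcal/mol over the calculated value. One starting conformer underlies the barrier.

The geometry comes next, with the two ring bonds at C8. The computation shows C1-C8 of length 1.39 Å at the path's reactant end and a C9-C8 distance of 1.39 Å at the start of the path. Then come a C1-C8 distance of 1.42 Å in the transition state and a C9-C8 distance of 1.41 Å at the saddle. The third pair is a C1-C8 distance of 1.50 Å in the path's last minimum and a C9-C8 distance of 1.50 Å at the path's end.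

The new bond to the methyl carbon shows C8-C2 measuring 1.55 Å at the end of the path and a C8-C2 distance of 2.21 Å in the transition state. The forecast of 2.31 Å for C8-C2 is 0.10 Å longer than the calculated value. The potential stands in for ωB97M-V in def2-TZVPD. To agree with DFT on like steps, the energy of the separated reactants was raised by four tenths of a kcal/mol.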